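A: Start with the ring as drawn, `CC[C@@:3]1(CC#N)[CH2:1][C:2](=O)[O:5]1`. It is a four-membered lactone built from C1, C2, O5 and C3. C3 is quaternary and carries an ethyl group and a cyanomethyl group. C1 is an unsubstituted methylene. C2 is the carbonyl carbon, and O5 joins it to C3.

B: Which ring bonds can go?

A: The ring can split across either pair of opposite bonds. The first way is the loss of carbon dioxide, `CC[C@@:3]1(CC#N)[CH2:1][C:2](=O)[O:5]1>>CC[C:3](CC#N)=[CH2:1].O=[C:2]=[O:5]`. Here C1-C2 and C3-O5 break. C1-C3 rises to a double bond and O5-C2 gains double-bond character, leaving the alkene `C=C(CC)CC#N` beside carbon dioxide, `O=C=O`.

B: And the other way?

A: That is the loss of a ketene, `CC[C@:3]1(CC#N)[CH2:1][C:2](=O)[O:5]1>>CC[C:3](CC#N)=[O:5].O=[C:2]=[CH2:1]`. The lactone is drawn here as the mirror image of the one above, but either enantiomer can take either path. The cut turns by one bond, and C1-C3 and O5-C2 break. C3-O5 rises to a double bond and C1-C2 gains double-bond character. C3 keeps O5 in the ketone `CCC(=O)CC#N`, and C1 leaves with C2 as ketene, `C=C=O`.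

B: The ring atoms and substituents are the same in both. What did the blind forecast expect from these structures?

A: The forecaster reasoned that positive character would build on C3 on the carbon dioxide path. It thought that the ethyl and cyanomethyl groups would stabilize that charge, but it was probably mistaken about the cyanomethyl group, which is inductively electron-withdrawing. The forecaster argued that carbon dioxide would be an extremely stable product that would pull the transition state down. On the ketene path, the forecaster reasoned that breaking C1-C3 would leave carbanion-like character on the unsubstituted methylene. It thought that ketene would be a high-energy product without that pull. The forecaster expected that loss of carbon dioxide would be the easier fragmentation. The forecaster guessed a size for the gap as well. For the energies, barriers are counted from the reactant at its lowest located minimum; unless something else is named they are given in electronic energy, in the gas phase, at ωB97M-V/def2-TZVP//B3LYP-D3(BJ)/def2-SVP. Taking the two barriers, the blind forecast that the loss of carbon dioxide path would have the lower barrier holds: the barrier in electronic energy above the reactant at its lowest located minimum at ωB97M-V/def2-TZVP//B3LYP-D3(BJ)/def2-SVP in the gas phase on the loss of a ketene path, 58.3 kcal/mol, is higher than that on the loss of carbon dioxide path, 40.8 kcal/mol. The blind forecast of 18.0 kcal/mol for the gap by which the loss of carbon dioxide path would lie below the other, both barriers taken in electronic energy above the reactant at its lowest located minimum at ωB97M-V/def2-TZVP//B3LYP-D3(BJ)/def2-SVP in the gas phase, came out 0.5 kcal/mol too large, which counts as a hit.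

B: How far has the carbon dioxide path come at its transition state?

A: Bond orders are Wiberg bond orders in the IAO basis, at B3LYP-D3(BJ)/def2-SVP. C1-C2 has made 40% of its change in bond order at the transition state of the loss of carbon dioxide path, and C3-O5 has made 80% of its change in bond order.

B: And the ketene path?

A: C1-C3 has made 64% of its change in bond order at the transition state of the loss of a ketene path, while O5-C2 has made 60% of its change in bond order.

B: What stands between the two paths once both saddle points are in view?

A: The loss of carbon dioxide path is favoured over the loss of a ketene path, of the paths computed. In the calculation, the barrier in electronic energy above the reactant at its lowest located minimum at ωB97M-V/def2-TZVP//B3LYP-D3(BJ)/def2-SVP in the gas phase of the loss of carbon dioxide path lies 17.5 kcal/mol below that of the loss of a ketene path.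

B: Do the two transition states differ in how far the breaking bonds have come overall?

A: The mean share of their change in bond order that the two breaking bonds have made at the transition state of the loss of a ketene path, 62%, and that at the transition state of the loss of carbon dioxide path, 60%, are about the same.

B: And in how evenly the two breaking bonds move?

A: The synchronicity at the transition state of the loss of carbon dioxide path, 0.66, is smaller than that at the transition state of the loss of a ketene path, 0.96. C3-O5 is further along than C1-C2 at the transition state of the loss of carbon dioxide path, whereas at the transition state of the loss of a ketene path, C1-C3 and O5-C2 are about equally far along.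

B: Where does each transition state stand along its own path?

A: The transition state of the loss of carbon dioxide path is central, and the transition state of the loss of a ketene path is late.

B: What about the products, once they are apart?

A: The reaction energy in electronic energy between the separate, relaxed molecules of the two sides at ωB97M-V/def2-TZVP//B3LYP-D3(BJ)/def2-SVP in the gas phase on the loss of carbon dioxide path, -5.8 kcal/mol, is lower than that on the loss of a ketene path, 29.5 kcal/mol.

B: And the barriers at the level of the geometry optimisation?

A: The barrier in electronic energy above the reactant at its lowest located minimum at B3LYP-D3(BJ)/def2-SVP in the gas phase on the loss of a ketene path, 54.2 kcal/mol, is higher than that on the loss of carbon dioxide path, 35.8 kcal/mol.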